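The ring of atoms in which the bonds change exists at the saddle point alone, and its six members can be traced through the reaction as drawn: `C1COC([C@@H:2]([CH2:4][CH:6]=[CH2:8])[CH:1]=[CH2:9])O1>>C1COC(/[CH:2]=[CH:1]/[CH2:9][CH2:8][CH:6]=[CH2:4])O1`. The step drawn here, read from left to right, is a Cope rearrangement.

The six reacting carbons of the reactant lie in one unbranched line: C9, C1, C2, C4, C6, C8. C9 and C1 are the two carbons of a vinyl group, joined by a double bond, with C9 as its methylene end. C4, C6 and C8 make up an allyl group: C4 is its saturated methylene carbon, and C6 and C8 are its double-bonded pair, with C8 again a methylene end. C2 is the branching point. It bears a hydrogen, the vinyl group through C1, the allyl group through C4, and a cyclic acetal. That acetal is a dioxolane, a ring of five atoms, two oxygens and three carbons, and the ring carbon between the two oxygens is bonded directly to C2. As drawn, C2 is a stereocentre of defined configuration. The acetal is the one group on the reacting line; the other five reacting carbons carry hydrogens alone beyond their neighbours in the line.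

One bond forms and one breaks. C8-C9 forms, joining the two methylene ends. C4-C2 breaks, parting the allyl group from the branching carbon. In the same step, C2-C1 rises to a double bond and C6-C4 rises to a double bond, while C8-C6 drops to a single bond and C1-C9 drops to a single bond.

The product is an unbranched chain on the same acetal. C2 is now an alkene carbon, holding its hydrogen and the acetal carbon, and the double bond to C1 is drawn trans, with C9 across it from the dioxolane ring. C9 and C8 are two adjacent methylene carbons, and C6 and C4 form a vinyl group at the end of the chain, with C4 as its methylene end. The stereocentre at C2 is gone. Reactant and product are isomers, each with two carbon-carbon double bonds, and the acetal ring is the same in both.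

The drawings settle connectivity. The state of C8-C9 and C4-C2 at the saddle point, and the energy of the passage, are matters for the calculation. There the six reacting carbons stand in a ring, and the shape of that ring is a boat.

At B3LYP-D3(BJ)/def2-SVP in the gas phase: electronic energies, counted from the minimum at the reactant end of the path; a bond's progress is the share made of its change in Wiberg bond order between the path's two ends. 38.8 kcal/mol is the barrier, -0.4 kcal/mol the reaction energy. The saddle point in numbers: C8-C9 2.25 Å (bond order 0.38) and C4-C2 2.24 Å (bond order 0.37). 50%: so far, on the mean, the two forming and breaking bonds have come at the saddle point; over 509 steps of the class, computed alike, the median is 49%, and the middle eight tenths run from 47% to 53%: this step lies inside that span. Cut in two at their median reaction energy, -2.0 kcal/mol, these steps part so: the half with the lower reaction energies has its saddle points at a median of 48%, the other half at 50%: in this class the bonds have come less far at the saddle points of the steps with the lower reaction energies; this step is of the half with the higher reaction energies. Three classes, computed alike and ordered by their median reaction energies, each with that median and, behind it, the median of how far the bonds have come at its saddle points: an intramolecular Diels-Alder reaction, 166 steps: -36.3 kcal/mol, 35%; a retro-Diels-Alder loss of an alkene from a bicyclooctadiene to an arene, 43 steps: -10.3 kcal/mol, 50%; this step's class, 509 steps: -2.0 kcal/mol, 49%. A next step of this step's class has 4 points to allow for around the class's median: eight of ten or more of its steps keep within that; less far the lower that next step's reaction energy. This step's barrier is better taken from ωB97M-V/def2-TZVP, which on the same geometries gives 46.6 kcal/mol.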